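Which bonds have to be made and broken between the labelled atoms in `CC[C:1]1=[CH:8][O:3][C:9]1(C)C>>CC[C:1]([CH:8]=[O:3])=[C:9](C)C`?

The step drawn here, read from left to right, is a four-electron ring opening of a 2H-oxete.

What is the reactant? A four-membered ring runs through C1, C8, O3 and C9, and oxygen is its one atom other than carbon. What is the product? An open-chain unsaturated aldehyde, with C8 as the carbonyl carbon.

Which bonds change? O3-C9 breaks, and it is the one bond that does. No new bond has to join atoms that stand apart in the reactant. O3-C8 rises to a double bond. C1-C9 rises to a double bond. C8-C1 drops to a single bond.

What sits on the reacting atoms? In the reactant, C1 carries an ethyl group, C8 a single hydrogen, and C9 two methyl groups.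

Barriers are heights above the reactant at its lowest located minimum; a solvent model enters by single points alone, on the geometries optimised in the gas phase; all barriers rest on electronic energies from B3LYP-D3(BJ)/def2-SVP.

In the gas phase this step's barrier is 26.1 kcal/mol; in a conductor-like polarizable continuum model of acetonitrile it is 23.9 kcal/mol: the change of medium shifts the barrier by -2.2 kcal/mol.

Taking the 318 counted steps of the class together, the median of the shifts is -1.7 kcal/mol, and -2.4 kcal/mol to -0.8 kcal/mol is the span of eight in ten; this step, itself counted, lies within that span.

Where a further step of this class comes in, its barrier in the gas phase less 1.7 kcal/mol stands for the one in the conductor-like model of acetonitrile; the margin on that is 0.9 kcal/mol, the span's greatest distance from the median; no error of a continuum model is in that margin, only the spread of the shift; with 0.9 kcal/mol of margin on 1.7 kcal/mol, eight cases of ten share the sign of the shift, while its size runs from -2.4 kcal/mol to -0.8 kcal/mol.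

For the step at hand, 26.1 kcal/mol less 1.7 kcal/mol gives 24.4 kcal/mol; computed in the conductor-like model of acetonitrile, the barrier is 23.9 kcal/mol; the gap, 0.5 kcal/mol, lies inside the margin; had nothing been taken off, 2.2 kcal/mol would lie between the two.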